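Reacting atoms in the drawing `Clc1ccc([C:4]#[CH:7])cc1.C[S:1][OH:3]>>C[S@@:1]([C:4](c1ccc(Cl)cc1)=[CH2:7])=[O:3]`: C4 carries the chlorophenyl ring, and C7, at the open end of the alkyne, carries its own hydrogen and nothing else. On the other molecule, S1 carries a methyl group and O3, and O3 carries H3. Partner A is `[CH:7]#[C:4]c1ccc(Cl)cc1`, which bears C4 and C7, and partner B is `C[S:1][OH:3]`, which bears S1, O3 and H3. As drawn, from left to right, this step is a syn addition of a sulfenic acid to an alkyne over five centres, giving the vinyl sulfoxide.

Reading the two sides against each other, C7-H3 and C4-S1 form and O3-H3 breaks, so H3 passes from oxygen to the alkyne end while sulfur takes the ring-bearing carbon. C7-C4 is drawn triple on the left and double on the right, and S1-O3 goes from single to double. In the product S1 carries the methyl group, O3 and C4, and C7 has become a methylene end.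

Open questions: how long are these three bonds at the saddle point? Does H3 leave O3 and arrive on C7 as one motion? Which partner gives electrons to the other? How high is the climb?

The optimised saddle point has C7-H3 at 1.45 Å and C4-S1 at 2.40 Å and O3-H3 at 1.16 Å at the transition state. For scale, the ends of the path have C7-H3 measuring 1.10 Å at the product end of the path and C4-S1 measuring 1.84 Å, with O3-H3 measuring 0.97 Å at the reactant end of the path.

Charges are IAO charges and bond orders are Wiberg bond orders in the IAO basis, at B3LYP-D3(BJ)/def2-SVP. Now the progress of each bond. For the two new bonds, C7-H3 has made 38% of its change in bond order at the transition state, and C4-S1 has made 43% of its change in bond order. On the oxygen side, O3-H3 has made 38% of its change in bond order. The bond order of C7-H3 at the transition state, 0.36, and that of C4-S1, 0.36, are about the same. The alkyne link shows C7-C4 with a bond order of 2.32 at the transition state. On the hydrogen question, along the path O3-H3 and C7-H3 change together, and O3-H3 and C7-H3 are about equally far along at the transition state. For the whole saddle point, the three forming and breaking bonds have made 39% of their change in bond order on average at the transition state, and the saddle point is early. The path has a single stage.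

Now the electrons. Which frontier pairing lies closer? The gap from the HOMO of partner A to the LUMO of partner B at B3LYP-D3(BJ)/def2-SVP, 6.5 eV, is larger than the gap from the HOMO of partner B to the LUMO of partner A at B3LYP-D3(BJ)/def2-SVP, 4.8 eV. Across the saddle point, partner B has given up 0.17 e of charge at the transition state, and partner A has taken up 0.17 e of charge at the transition state. At sulfur, compare a charge of 0.32 e on S1 at the reactant end of the path with a charge of 0.61 e on S1 at the transition state. At the alkyne end, compare a charge of -0.22 e on C7 at the reactant end of the path with a charge of -0.34 e on C7 at the transition state.

That leaves the height and the end of the step. The setting, unless another is named: free energy (harmonic, 1 M), ωB97M-V/def2-TZVP//B3LYP-D3(BJ)/def2-SVP, the gas phase, with a barrier measured from the complex of the two partners. The calculation gives a barrier of 18.4 kcal/mol above the complex of the two partners, in free energy (harmonic, 1 M) at ωB97M-V/def2-TZVP//B3LYP-D3(BJ)/def2-SVP in the gas phase. The step then closes with a -20.2 kcal/mol reaction energy between the minima at the two ends of the path, in free energy (harmonic, 1 M) at ωB97M-V/def2-TZVP//B3LYP-D3(BJ)/def2-SVP in the gas phase.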